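Start at the reactant end of the path, before any bond has started to change, with the step as drawn: `CC[C@@H:4]1[C:6](=O)[C:7](OC)=[C:8]1OC>>CC/[CH:4]=[C:8](\OC)[C:7](OC)=[C:6]=O`. As drawn, from left to right, this step is an electrocyclic ring opening of a cyclobutenone to a vinylketene.

Notes to self, reactant first. It has a four-membered carbon ring with a ketone in it. Going round that ring: C4, C6, C7, C8, and back to C4. C4 is the saturated ring carbon; it carries one hydrogen and an ethyl group, and it is drawn as a stereocentre with its configuration given. C6 is the carbonyl carbon, bonded to C4 and C7 in the ring and doubly bonded to its oxygen. C7 and C8 are the alkene carbons of the ring, joined by a double bond, and each of them carries a methoxy group. C8 closes the ring by its bond to C4.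

Now read across the arrow. C6-C4 breaks, and that is the one bond lost in this step. No new pair of atoms becomes bonded: every pair joined in the product is already joined in the reactant. Three bonds stay between the same partners and change order. C6-C7 rises to a double bond. C8-C4 rises to a double bond. C7-C8 drops to a single bond.

What comes out is an open chain, and its four reacting carbons run C4, C8, C7, C6. The product has no ring left. C4 is now an alkene carbon with its hydrogen and its ethyl group, and the stereocentre is gone. C6 stands at the end of the chain with two double bonds, one to C7 and one to the oxygen.

The groups stay on the carbons that carried them. Around the breaking bond, the picture as drawn is this: at one end C4 with the ethyl group and the hydrogen, at the other end C6 with the carbonyl oxygen. The methoxy group on C8 sits on the ring neighbour of C4, and the methoxy group on C7 sits on the ring neighbour of C6.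

A bond's progress is the share made of its change in Wiberg bond order from end to end of the path; the energies, electronic, in the gas phase, at B3LYP-D3(BJ)/def2-SVP, count from the minimum at the reactant end of the path. 27.3 kcal/mol is the barrier, +18.3 kcal/mol the reaction energy. At the saddle point C6-C4 measures 2.24 Å (bond order 0.35). There the breaking bond has come 65% of its way; in its class, 632 steps computed alike, the median is 59% and eight of ten lie between 56% and 63%: this step lies over the upper end of that span. Of these steps the half with a reaction energy of -1.5 kcal/mol or under has its saddle points at a median of 58%, the other half at 60%: in this class the bonds have come less far at the saddle points of the steps with the lower reaction energies; this step is of the half with the higher reaction energies. Three classes, computed alike and ordered by their median reaction energies, each with that median and, behind it, the median of how far the bonds have come at its saddle points: a 1,3-dipolar cycloaddition of a nitrile ylide to an alkyne, 46 steps: -91.5 kcal/mol, 16%; a transfer of two hydrogens from formic acid to a carbonyl group, drawn as one step, 66 steps: -17.7 kcal/mol, 42%; this step's class, 632 steps: -1.5 kcal/mol, 59%. Within 4 points of the median of this step's class: there lie eight of ten or more of its steps, and so much a next step of the class has to allow for; less far the lower that next step's reaction energy.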